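Picture what the forecaster had in front of it: two drawn molecules, the product, the list of bonds that change, the method and the medium. What did it lack? Every computed energy, every computed length, every bond order. Let us start where it started, with the whole reaction as drawn, `N#C[C:9]#[N+:3][O-:1].COC(=O)[C:2](SC)=[CH2:7]>>COC(=O)[C@@:2]1(SC)[O:1][N:3]=[C:9](C#N)[CH2:7]1`. To fix the names, partner A is `N#C[C:9]#[N+:3][O-:1]`, which bears O1, N3 and C9, and partner B is `[CH2:7]=[C:2](SC)C(=O)OC`, which bears C2 and C7. Read the drawing with me. C9 carries a cyano group and is joined to N3, which is joined to O1. C2 carries a methylthio group and a methyl ester group, while C7 is a plain methylene end. In the product a five-membered ring has closed, with C9-C7 as one new bond and O1-C2 as the other new bond.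

How did the reasoning go from there? The forecaster reasoned that the sulfur lone pairs push electron density onto C7. It thought that the cyano group makes C9 strongly electrophilic, so that these two carbons should pair readily. The forecaster argued that the cyano group lowers the empty orbital of the one molecule and that the sulfur raises the filled orbital of the other. From the resulting close frontier orbitals it expected a barrier on the low side for a cycloaddition of this kind. The bond at the doubly substituted carbon C2 was expected to trail the carbon-carbon bond, so the forecaster guessed a clearly shorter distance for C9-C7 than for O1-C2. The forecaster judged that both distances would still exceed their final values by a wide margin and that the alkene would only begin to pyramidalize, so that the transition state should lie early on the path.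

Now to the optimised saddle point, where the reacting atoms form a ring of five atoms, with the ester carbonyl group and the reacting C2-C7 double bond in the s-trans arrangement. What does the carbon-carbon contact look like there? You find a C9-C7 distance of 2.19 Å at the transition state, against a C9-C7 distance of 1.51 Å at the product end of the path. The blind forecast of 2.15 Å for C9-C7 at the transition state was 0.04 Å too short, which counts as a hit. And the contact to oxygen? Here the structure has an O1-C2 distance of 2.68 Å, to be set beside an O1-C2 distance of 1.47 Å at the product end of the path. On this second distance, the blind forecast of 2.55 Å for O1-C2 at the transition state was 0.13 Å too short, which counts as a hit.

Lengths are one way of asking how far a bond has come; bond orders are another. A word on definitions: the charges are IAO charges and the bond orders are of Wiberg's kind, in the IAO basis, at B3LYP-D3(BJ)/def2-SVP. With that settled, C9-C7 stands at 29% of its change in bond order at the transition state, and O1-C2 stands at 12% of its change in bond order. The motion at the saddle point is a single imaginary frequency of 372i cm-1, and of the stretching of the two forming bonds in the imaginary mode, C9-C7 makes up 83%. Averaged over the pair, the two forming bonds have made 20% of their change in bond order on average at the transition state. Where on the path does that place the saddle point? The blind forecast that the transition state would be early holds: the transition state is early.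

Which orbitals talk to each other? In the calculation the gap from the HOMO of partner B to the LUMO of partner A at B3LYP-D3(BJ)/def2-SVP, 3.8 eV, is smaller than the gap from the HOMO of partner A to the LUMO of partner B at B3LYP-D3(BJ)/def2-SVP, 6.9 eV. Along with this, partner A has taken up 0.10 e of charge at the transition state.

That leaves the height of the climb, and you need a convention before you can read it: energies are given in electronic energy with zero-point energy at ωB97M-V/def2-TZVP//B3LYP-D3(BJ)/def2-SVP in the gas phase, unless something else is named, and a barrier is counted from the complex of the two partners. What does bending the two molecules cost? You see that the electronic distortion energy of partner A at B3LYP-D3(BJ)/def2-SVP in the gas phase, 15.2 kcal/mol, is larger than that of partner B, 3.1 kcal/mol. Against this stands an electronic interaction energy of -15.1 kcal/mol between the two distorted partners at the transition state at B3LYP-D3(BJ)/def2-SVP in the gas phase. The far end of the path lies at a -43.1 kcal/mol reaction energy in electronic energy with zero-point energy between the minima at the two ends of the path at ωB97M-V/def2-TZVP//B3LYP-D3(BJ)/def2-SVP in the gas phase. And the barrier itself? The calculation arrives at a barrier in electronic energy with zero-point energy above the complex of the two partners at ωB97M-V/def2-TZVP//B3LYP-D3(BJ)/def2-SVP in the gas phase that comes to 12.9 kcal/mol. The blind forecast of 12.0 kcal/mol for the barrier in electronic energy with zero-point energy above the complex of the two partners at ωB97M-V/def2-TZVP//B3LYP-D3(BJ)/def2-SVP in the gas phase was 0.9 kcal/mol too low, which counts as a hit.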